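In the reaction `c1ccc([C:5](=[O:6])[N-:3][N+:7]#[C:1]c2ccccn2)cc1>>c1ccc(-[c:5]2[o:6][c:1](-c3ccccn3)[n:7][n:3]2)cc1`, a phenyl ring sits on the carbonyl carbon C5, and a pyridyl ring sits on C1, joined through the ring carbon next to the pyridine nitrogen. As drawn, from left to right, this step is a ring closure of an N-acyl nitrile imine to a 1,3,4-oxadiazole. The labelled atoms of the reactant `[O:6]=[C:5]([N-:3][N+:7]#[C:1]c1ccccn1)c1ccccc1` run as an open chain: O6, C5, N3, N7, C1. O6 is the carbonyl oxygen and is bonded to C5 alone. C5 bears the phenyl ring, a double bond to O6 and a single bond to N3. N3 carries the formal negative charge and no hydrogen. N7 carries the formal positive charge, with a single bond to N3 and a triple bond to C1. The two formal charges stand on adjacent nitrogens, and the molecule is neutral overall. C1 has two neighbours, N7 and the pyridyl ring. The two ends of the chain, O6 and C1, are unconnected in the reactant.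

One new bond forms, C1-O6, between these two ends. No bond breaks, and the three other changes are changes of bond order. C5-O6 drops to a single bond. C1-N7 drops from a triple bond to a double bond. N3-C5 rises to a double bond. The two nitrogens stay bonded to each other. The phenyl and pyridyl rings are drawn unchanged on both sides, and the pyridine nitrogen takes part in no bond change. The product `c1ccc(-[c:5]2[n:3][n:7][c:1](-c3ccccn3)[o:6]2)cc1` holds a new five-membered ring and no formal charges. In it O6 bridges C1 and C5, which still bear the pyridyl and phenyl rings.

Both barriers are electronic energies in the gas phase, counted from the reactant at its lowest located minimum, on geometries from B3LYP-D3(BJ)/def2-SVP. The barrier of this step: 8.0 kcal/mol at B3LYP/def2-SVP; 6.8 kcal/mol at B3LYP-D3(BJ)/def2-SVP; the move, -1.2 kcal/mol. In its class, 44 steps computed alike, the same change comes to -1.2 kcal/mol in the median and to between -1.3 kcal/mol and -0.9 kcal/mol in eight of ten: this step lies inside that span. A next step of this class computed alike: its barrier at B3LYP/def2-SVP plus the class's median, give or take 0.3 kcal/mol, is what to expect at B3LYP-D3(BJ)/def2-SVP: it held in eight of ten or more of these steps. For this step the sum is 6.8 kcal/mol and the barrier at B3LYP-D3(BJ)/def2-SVP 6.8 kcal/mol: 0.0 kcal/mol apart, within the allowance.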